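`C[S:1][O:5][CH2:7][C:6]#[C:4]c1ccc([N+](=O)[O-])cc1`

Let us start with what hangs on the reacting atoms. S1 carries a methyl group and is bonded to O5. O5 is bonded to the methylene carbon C7, C7 is joined to the alkyne carbon C6, and the other alkyne carbon, C4, bears a nitrophenyl ring. Here is the reaction as drawn: `C[S:1][O:5][CH2:7][C:6]#[C:4]c1ccc([N+](=O)[O-])cc1>>C[S@:1](=[O:5])[C:4](c1ccc([N+](=O)[O-])cc1)=[C:6]=[CH2:7]`. As drawn, from left to right, this step is a [2,3]-sigmatropic rearrangement of a propargylic sulfenate to an allenyl sulfoxide. Comparing the two sides, we see that C4-S1 forms and C7-O5 breaks, while O5 stays on S1. C4, C6 and C7 end up as the allene, with the nitrophenyl ring and the sulfur on C4 and a methylene end at C7. The reacting atoms S1, O5, C7, C6 and C4 form a ring of five atoms at the transition state.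

Two questions go on the board: how high is the climb, and where does the step end? What would one expect from these structures alone? The forecaster thought the cyclic transition state would be compact and need little charge separation. It expected a cost all the same, since the alkyne would have to bend and sulfur would have to approach a carbon in a linear unit. It reasoned that the nitrophenyl group on C4 would stabilise any partial negative charge there and would lower the barrier somewhat. The forecaster reasoned that the sulfur-oxygen linkage of the sulfenate would be weak and polar and the sulfinyl bond of the product short and strong. It expected the allene to take some of that gain back. It thought the aryl group on C4 would partly compensate through conjugation. The forecaster concluded that the step should be strongly downhill.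

Time to turn to the calculation. For everything that comes, here the level is ωB97M-V/def2-TZVP//B3LYP-D3(BJ)/def2-SVP in the gas phase, energies are told in electronic energy and a barrier is measured from the reactant at its lowest located minimum, save where something else is named. In the calculation, with the saddle point and the minima on both sides kept as optimised at B3LYP-D3(BJ)/def2-SVP, the barrier in electronic energy above the reactant at its lowest located minimum in the gas phase comes to 21.0 kcal/mol at B3LYP-D3(BJ)/def2-SVP, 22.7 kcal/mol at B3LYP/6-31G(d), 26.5 kcal/mol at ωB97X-D/def2-SVP and 20.8 kcal/mol at ωB97M-V/def2-TZVP. On the height of the climb, the blind forecast of 18.0 kcal/mol for the barrier in electronic energy above the reactant at its lowest located minimum at ωB97M-V/def2-TZVP//B3LYP-D3(BJ)/def2-SVP in the gas phase was 2.8 kcal/mol too low.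

We now set two of these levels against the level of the geometries. On the first of them, in electronic energy in the gas phase, the change from B3LYP-D3(BJ)/def2-SVP to B3LYP/6-31G(d)//B3LYP-D3(BJ)/def2-SVP raises the barrier, counted from the reactant at its lowest located minimum, by 1.7 kcal/mol. On the second, in electronic energy in the gas phase, the change from B3LYP-D3(BJ)/def2-SVP to ωB97X-D/def2-SVP//B3LYP-D3(BJ)/def2-SVP raises the barrier, counted from the reactant at its lowest located minimum, by 5.5 kcal/mol.

Last, we put the same saddle point into continuum solvent. First, the barrier, counted from the reactant at its lowest located minimum, moves by 0.5 kcal/mol on the way from the gas phase into a conductor-like polarizable continuum model of acetonitrile, at B3LYP-D3(BJ)/def2-SVP, in electronic energy: the two values count as about the same. Next, the barrier, counted from the reactant at its lowest located minimum, moves by 0.1 kcal/mol on the way from the gas phase into the SMD (solvation model based on density) continuum model of acetonitrile, at B3LYP-D3(BJ)/def2-SVP, in electronic energy: the two values count as about the same. Then the barrier, counted from the reactant at its lowest located minimum, moves by 0.3 kcal/mol on the way from the gas phase into a conductor-like polarizable continuum model of toluene, at B3LYP-D3(BJ)/def2-SVP, in electronic energy: the two values count as about the same. Finally, the barrier, counted from the reactant at its lowest located minimum, moves by 0.3 kcal/mol on the way from the gas phase into the SMD (solvation model based on density) continuum model of toluene, at B3LYP-D3(BJ)/def2-SVP, in electronic energy: the two values count as about the same.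

So where does the step lead? The board takes a reaction energy of 7.5 kcal/mol at B3LYP-D3(BJ)/def2-SVP in the gas phase, in electronic energy, between the minima at the two ends of the path. Beside it we write a reaction energy of -2.0 kcal/mol at ωB97M-V/def2-TZVP//B3LYP-D3(BJ)/def2-SVP in the gas phase, in electronic energy, between the minima at the two ends of the path. We also note a reaction energy of -2.0 kcal/mol at ωB97M-V/def2-TZVP//B3LYP-D3(BJ)/def2-SVP in the gas phase, in electronic energy, between the reactant and the product, each at its lowest located minimum. The blind forecast of -19.0 kcal/mol for the reaction energy in electronic energy between the reactant and the product, each at its lowest located minimum at ωB97M-V/def2-TZVP//B3LYP-D3(BJ)/def2-SVP in the gas phase was 17.0 kcal/mol too low.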